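In `Br[C:2]#[N+:7][O-:3].COc1ccc(C[C:8]#[CH:5])cc1>>COc1ccc(C[c:8]2[c:2](Br)[n:7][o:3][cH:5]2)cc1`, bromine sits on C2, and C2 is joined by a triple bond to the positively charged N7, which carries the negatively charged O3. On the other partner, C5 is the terminal alkyne carbon and bears a hydrogen, while C8 bears a methylene group that links it to a methoxyphenyl ring. Two bonds must form, C2-C8 and O3-C5, and they close a five-membered ring that keeps bromine on C2 and places the methylene group on C8.

As drawn, from left to right, this step is a 1,3-dipolar cycloaddition of a nitrile oxide to an alkyne.

The forecaster reasoned that bromine on C2 should make the nitrile oxide quite reactive. The forecaster judged the methoxyphenyl group to be a weak influence through the methylene. The forecaster expected the orientation with O3 on C8 to be the easier one, so this path should carry the taller barrier. The forecaster reasoned that two pi bonds would give way to two sigma bonds and that the new ring would gain aromatic stabilisation, so the step should run strongly downhill.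

For the numbers themselves, what follows is electronic energy at ωB97M-V/def2-TZVP on geometries from B3LYP-D3(BJ)/def2-SVP in the gas phase wherever nothing else is named, with each barrier counted from the separated molecules. The bare count comes out as an 11.3 kcal/mol barrier in electronic energy above the separated molecules at ωB97M-V/def2-TZVP//B3LYP-D3(BJ)/def2-SVP in the gas phase. The blind forecast of 13.0 kcal/mol for the barrier in electronic energy above the separated molecules at ωB97M-V/def2-TZVP//B3LYP-D3(BJ)/def2-SVP in the gas phase was 1.7 kcal/mol too high, which counts as a hit.

Zero-point energy is the vibrational energy that a molecule keeps even in its lowest vibrational state. Including it leads to an 11.8 kcal/mol barrier in electronic energy with zero-point energy above the separated molecules at ωB97M-V/def2-TZVP//B3LYP-D3(BJ)/def2-SVP in the gas phase. Enthalpy comes next, with an 11.1 kcal/mol barrier in enthalpy above the separated molecules at ωB97M-V/def2-TZVP//B3LYP-D3(BJ)/def2-SVP in the gas phase. The step to free energy brings a 24.5 kcal/mol barrier in free energy (harmonic, 1 atm) above the separated molecules at ωB97M-V/def2-TZVP//B3LYP-D3(BJ)/def2-SVP in the gas phase. A change of standard state then gives a 22.6 kcal/mol barrier in free energy (harmonic, 1 M) above the separated molecules at ωB97M-V/def2-TZVP//B3LYP-D3(BJ)/def2-SVP in the gas phase. The treatment of the low modes yields a 24.7 kcal/mol barrier in free energy (low modes after Grimme, 1 atm) above the separated molecules at ωB97M-V/def2-TZVP//B3LYP-D3(BJ)/def2-SVP in the gas phase. With that treatment and the same change of standard state, the calculation arrives at a 22.8 kcal/mol barrier in free energy (low modes after Grimme, 1 M) above the separated molecules at ωB97M-V/def2-TZVP//B3LYP-D3(BJ)/def2-SVP in the gas phase.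

The count can also start at the complex that the two partners form, a minimum at the reactant end of the path. From there the calculation finds a 17.0 kcal/mol barrier in electronic energy above the complex of the two partners at ωB97M-V/def2-TZVP//B3LYP-D3(BJ)/def2-SVP in the gas phase. Enthalpy from this start stands at a 15.9 kcal/mol barrier in enthalpy above the complex of the two partners at ωB97M-V/def2-TZVP//B3LYP-D3(BJ)/def2-SVP in the gas phase. Free energy from this start appears as a 19.9 kcal/mol barrier in free energy (harmonic, 1 M) above the complex of the two partners at ωB97M-V/def2-TZVP//B3LYP-D3(BJ)/def2-SVP in the gas phase. With the low modes treated separately, the figure becomes an 18.6 kcal/mol barrier in free energy (low modes after Grimme, 1 M) above the complex of the two partners at ωB97M-V/def2-TZVP//B3LYP-D3(BJ)/def2-SVP in the gas phase.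

The path ends in the product. The step has a reaction energy of -86.3 kcal/mol in electronic energy between the minima at the two ends of the path at ωB97M-V/def2-TZVP//B3LYP-D3(BJ)/def2-SVP in the gas phase. The same two ends show a reaction energy of -81.3 kcal/mol in electronic energy between the minima at the two ends of the path at B3LYP-D3(BJ)/def2-SVP in the gas phase. The two sides have a reaction energy of -92.1 kcal/mol in electronic energy between the separate, relaxed molecules of the two sides at ωB97M-V/def2-TZVP//B3LYP-D3(BJ)/def2-SVP in the gas phase. The blind forecast of -63.0 kcal/mol for the reaction energy in electronic energy between the separate, relaxed molecules of the two sides at ωB97M-V/def2-TZVP//B3LYP-D3(BJ)/def2-SVP in the gas phase was 29.1 kcal/mol too high.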